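`c1ccc([C:9]2=[C:1](C3CCC3)[C:6](=[O:10])[C:2](=[O:4])[O:3]2)cc1>>[O+:4]#[C-:2].c1ccc([C:9](=[O:3])[C:1](C2CCC2)=[C:6]=[O:10])cc1`

`c1ccc([C:9]2=[C:1](C3OCCO3)[C:6](=[O:10])[C:2](=[O:4])[O:3]2)cc1>>[O+:4]#[C-:2].c1ccc([C:9](=[O:3])[C:1](C2OCCO2)=[C:6]=[O:10])cc1`

The two reactions shown share their class: either one, taken from left to right as drawn, is a loss of carbon monoxide from a furan-2,3-dione to an alpha-oxoketene.

The single change between the two structures is the group on C1: a four-membered carbon ring in the cyclobutyl member, a five-membered ring with two oxygen atoms in the 1,3-dioxolan-2-yl member. On the left-hand side of each reaction stands one molecule, built on a five-membered ring of C1, C6, C2, O3 and C9. C9 carries the phenyl group, C1 and C9 share the ring double bond, C2 bears the exocyclic oxygen O4 and C6 the exocyclic oxygen O10. On the right-hand side stand two molecules: carbon monoxide, made up of C2 and O4, and an alpha-oxoketene, an open chain in which C9 is a ketone carbon bearing O3 and C6 is the ketene carbon bearing O10. In both members O3-C2 and C2-C6 break. No atom pair is bonded on the right-hand side that is unbonded on the left-hand side. Among the bonds that remain, O3-C9 rises to a double bond, C6-C1 rises to a double bond, C1-C9 drops to a single bond, and C2-O4 is drawn as a triple bond on the right-hand side. The changed group sits on C1, an atom whose bonds change: on the left-hand side C1 is a ring atom next to C6 and C9, on the right-hand side it is the carbon joining C6 and C9.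

Lower means more negative or less positive, and a lower member is named only where the two differ by more than 1.0 kcal/mol; reactants and products keep the structures optimised at B3LYP-D3(BJ)/def2-SVP, where their harmonic frequencies are computed as well; a reaction energy is, for both members, the difference between the separate, relaxed molecules of the two sides, left-hand side subtracted from right-hand side; only the kind of energy changes; level and medium stay B3LYP-D3(BJ)/def2-SVP and the gas phase; in the free energies the temperature is 298.15 K and each molecule is an ideal gas at 1 atm; where one molecule becomes two, vibration is traded for the free motion of a further molecule, and the entropy so gained puts the reaction energy in free energy below the electronic one.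

In electronic energy the reaction energy of the cyclobutyl member is 24.0 kcal/mol and that of the 1,3-dioxolan-2-yl member 23.4 kcal/mol; the two differ by 0.6 kcal/mol: too close to call.

The cyclobutyl member has a reaction energy of 8.0 kcal/mol in free energy, the 1,3-dioxolan-2-yl member one of 6.8 kcal/mol: the 1,3-dioxolan-2-yl member is lower in reaction energy by 1.2 kcal/mol.

The 1,3-dioxolan-2-yl member's reaction energy less the cyclobutyl member's equals the energy of an exchange on paper, in which the 1,3-dioxolan-2-yl member's reaction runs forwards and the cyclobutyl member's backwards.

Between electronic energy and free energy the shifts in reaction energy are -16.0 kcal/mol for the cyclobutyl member, -16.6 kcal/mol for the 1,3-dioxolan-2-yl member; that takes the difference from -0.6 kcal/mol to -1.2 kcal/mol: a change of 0.6 kcal/mol.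

The count for this class covers 341 pairs built from 235 reactions: a reaction energy shifts by 15.7 kcal/mol in the median, a difference by 0.3 kcal/mol (sizes only); eight in ten differences change by 0.6 kcal/mol at most; for the 196 pairs that can be ranked in electronic energy, the ranking in free energy is the same in 188, reversed in none and too close to call in 8; the pairs counted for the class include this pair.

Looking ahead to the next pair of this class, estimate the difference in free energy by the one in electronic energy; eight times out of ten the two lie within 0.6 kcal/mol; in 188 of the 196 ranked pairs the lower member stays the same; one reaction energy alone shifts by 15.7 kcal/mol in the median, at least double the 0.3 kcal/mol of a difference; the 0.6 kcal/mol reflects how the differences scatter, not how accurate the harmonic treatment is.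

In this pair the difference changes by 0.6 kcal/mol, within the rule's 0.6 kcal/mol; no ranking can be given in electronic energy; in free energy the 1,3-dioxolan-2-yl member is the lower.

How often such an estimate holds was counted on some computed cases of the class; for further cases it may hold less often.

On the same geometries the more reliable ωB97M-V/def2-TZVP gives electronic reaction energies of +15.9 kcal/mol for the cyclobutyl member and +15.3 kcal/mol for the 1,3-dioxolan-2-yl member.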